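Question: which bonds have to be made between the labelled carbons in `[F:8][C:6][F:1].CC(C)(Cl)[C:7]#[CH:3]>>CC(C)(Cl)[C:7]1=[CH:3][C@@:6]1([F:8])[F:1]`, and what becomes of C3-C7?

As drawn, from left to right, this step is an addition of a singlet carbene to an alkyne (a cyclopropene forms).

C6-C3 and C6-C7 are the two bonds to make, and C6 is common to both. The carbene is difluorocarbene: C6 has two bonds, one to F8 and one to F1, and no third partner. The other molecule is a terminal alkyne: C3 bears one hydrogen, and C7 bears a saturated carbon that carries two methyl groups and a chlorine atom. C3-C7 is the triple bond of this alkyne. C6 attaches to both of its ends: C6-C3 forms, C6-C7 forms, and C3-C7 drops to a double bond. New in the product is a three-membered ring of C3, C6 and C7, with C6 now a saturated carbon bearing F8 and F1 beside its two ring bonds.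

In this class two molecules meet at the saddle point; its barriers here are measured from the separated molecules, at B3LYP-D3(BJ)/def2-SVP, on that level's own geometries and harmonic frequencies, each gas ideal at 1 atm, 298.15 K. From electronic to Gibbs free energy a barrier adds three changes: zero-point energy, thermal enthalpy, and entropy times minus the temperature. +11.3 kcal/mol: that is the correction of this step, whose barrier is 5.6 kcal/mol in electronic energy and 16.9 kcal/mol in free energy. The entropy term alone comes to +11.1 kcal/mol: at the saddle point two molecules move as one unit, and free motion has turned into vibration. +11.8 kcal/mol is the median correction over 94 of the class's steps, and +10.5 kcal/mol to +12.6 kcal/mol holds four in five of them; the step told here lies inside that range. A margin of 1.3 kcal/mol around the electronic barrier plus 11.8 kcal/mol took in at least four in five of these steps: keep it for a further step. Tried on this step: 5.6 kcal/mol and 11.8 kcal/mol add up to 17.4 kcal/mol; the calculation gives 16.9 kcal/mol: 0.5 kcal/mol off, inside the margin.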